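What can be read off the drawings before any energy is known? In `CC(=O)[C:1](C)=[N+:2]=[N-:4]` the carbon C1 carries a methyl group and an acetyl group and is joined to N2, which is joined to the terminal N4. In `Br[C:8]#[CH:7]` the carbon C8 bears the bromine and C7 bears a hydrogen. The product `CC(=O)[C@:1]1(C)[N:2]=[N:4][CH:7]=[C:8]1Br` shows what must happen. C1-C8 forms and N4-C7 forms, and the reacting atoms make a ring of five atoms at the transition state, where the acetyl carbonyl group is s-trans to the reacting C1-N2 double bond.

How high would one put the climb from the drawings alone? The forecaster reasoned that the acetyl group spreads out the negative charge at the carbon end of the dipole. It reasoned that this should make C1 a weaker nucleophile and should push the barrier toward the upper part of the usual range. For the reaction energy the forecaster argued that two new sigma bonds are bought with pi bonds, and it expected the lost stabilisation of the dipole to temper that gain.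

An energy needs its convention, and here energies are given in electronic energy at ωB97M-V/def2-TZVP//B3LYP-D3(BJ)/def2-SVP in the gas phase, unless something else is named, and a barrier is counted from the separated molecules. For this saddle point the calculation gives a 15.9 kcal/mol barrier in electronic energy above the separated molecules at ωB97M-V/def2-TZVP//B3LYP-D3(BJ)/def2-SVP in the gas phase. On the height of the climb: the blind forecast of 20.0 kcal/mol for the barrier in electronic energy above the separated molecules at ωB97M-V/def2-TZVP//B3LYP-D3(BJ)/def2-SVP in the gas phase came out 4.1 kcal/mol too high. Where does the product end lie? The ring closure ends with a reaction energy in electronic energy between the separate, relaxed molecules of the two sides at ωB97M-V/def2-TZVP//B3LYP-D3(BJ)/def2-SVP in the gas phase that comes to -54.1 kcal/mol. The blind forecast of -38.0 kcal/mol for the reaction energy in electronic energy between the separate, relaxed molecules of the two sides at ωB97M-V/def2-TZVP//B3LYP-D3(BJ)/def2-SVP in the gas phase came out 16.1 kcal/mol too high.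

From where else can the count start? The two partners form a complex, and from it the same saddle point stands as a 20.3 kcal/mol barrier in electronic energy above the complex of the two partners at ωB97M-V/def2-TZVP//B3LYP-D3(BJ)/def2-SVP in the gas phase.

What do other levels make of the same geometries? Set side by side, the barrier in electronic energy above the separated molecules in the gas phase, always with the saddle point and the minima on both sides as optimised at B3LYP-D3(BJ)/def2-SVP, comes to 12.2 kcal/mol at B3LYP-D3(BJ)/def2-SVP, 14.0 kcal/mol at M06-2X/6-31G(d), 17.8 kcal/mol at M06-2X/def2-TZVP and 15.9 kcal/mol at ωB97M-V/def2-TZVP. Against the level of the geometry itself, going from B3LYP-D3(BJ)/def2-SVP to M06-2X/def2-TZVP//B3LYP-D3(BJ)/def2-SVP, in electronic energy in the gas phase, raises the barrier, counted from the separated molecules, by 5.6 kcal/mol.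

What does a surrounding medium do? In one continuum model, going from the gas phase to a conductor-like polarizable continuum model of acetonitrile at B3LYP-D3(BJ)/def2-SVP, in electronic energy, raises the barrier, counted from the separated molecules, by 1.9 kcal/mol. In another model of the same solvent, going from the gas phase to the SMD (solvation model based on density) continuum model of acetonitrile at B3LYP-D3(BJ)/def2-SVP, in electronic energy, moves the barrier, counted from the separated molecules, by 0.7 kcal/mol, which counts as about the same. For the second solvent, going from the gas phase to the SMD (solvation model based on density) continuum model of toluene at B3LYP-D3(BJ)/def2-SVP, in electronic energy, moves the barrier, counted from the separated molecules, by 0.4 kcal/mol, which counts as about the same.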